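On the triple bond of `CC[C:6]#[C:3]C`, C3 carries a methyl group and C6 an ethyl group. The azide `CS(=O)(=O)[N:7]=[N+:8]=[N-:5]` has the sulfonyl group on N7, N8 in the middle of the chain and N5 at its end. The reaction as drawn is `CS(=O)(=O)[N:7]=[N+:8]=[N-:5].CC[C:6]#[C:3]C>>CC[c:6]1[n:7](S(C)(=O)=O)[n:8][n:5][c:3]1C`, in which N7-C6 forms and N5-C3 forms. The product is a five-membered ring, with three nitrogens from the azide and two carbons from the alkyne. In the second reaction the alkyne is `COC[C:6]#[C:3]C`: the methoxymethyl group stands on C6 in place of the ethyl group, while C3 and the whole azide stay as they were. The change therefore sits directly on an atom that gains a bond. In both members a methylene carbon is bonded to C6; the next atom outward is a carbon in the ethyl member and an oxygen in the methoxymethyl member.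

What does this exchange do to the barrier? Does it touch N7-C6, the bond at the carbon that carries the group, or does it reach N5-C3 at the neighbouring carbon? How evenly do the two new bonds form?

For the energies, the level is ωB97M-V/def2-TZVP//B3LYP-D3(BJ)/def2-SVP in the gas phase, the energies are given in electronic energy and a barrier is counted from the separated molecules, unless something else is named. In the calculation, from the ethyl member to the methoxymethyl member the barrier in electronic energy above the separated molecules at ωB97M-V/def2-TZVP//B3LYP-D3(BJ)/def2-SVP in the gas phase goes down by 1.2 kcal/mol, from 19.3 kcal/mol to 18.1 kcal/mol.

For the progress of the bonds, by bond order is meant the Wiberg bond order in the IAO basis, at B3LYP-D3(BJ)/def2-SVP. The bond at the substituted carbon comes up for inspection now: N7-C6 at the transition state of the methoxymethyl member, 2.21 Å, is shorter than that bond at the transition state of the ethyl member, 2.29 Å. The next bond to ask about is N5-C3, at the carbon with the methyl group. Here the two members are about the same in the N5-C3 distance and the mean share of their change in bond order that the two forming bonds have made, all at the transition state. Within the ethyl member, N7-C6 at the transition state of the ethyl member, 2.29 Å, is longer than N5-C3, 2.12 Å. Within the methoxymethyl member, N7-C6 at the transition state of the methoxymethyl member, 2.21 Å, is longer than N5-C3, 2.14 Å, and N5-C3 and N7-C6 are about equally far along at the transition state of the methoxymethyl member. On how evenly the two bonds form, the synchronicity at the transition state of the methoxymethyl member, 0.93, is larger than that at the transition state of the ethyl member, 0.85. As for the position on the path, the transition state is early in both members. At the end of the step, with the ring closed, the reaction energy in electronic energy between the separate, relaxed molecules of the two sides at ωB97M-V/def2-TZVP//B3LYP-D3(BJ)/def2-SVP in the gas phase for the ethyl member, -65.5 kcal/mol, is higher than that for the methoxymethyl member, -67.1 kcal/mol. For comparison, the barrier in electronic energy above the separated molecules at B3LYP-D3(BJ)/def2-SVP in the gas phase for the methoxymethyl member, 9.5 kcal/mol, is lower than that for the ethyl member, 13.1 kcal/mol.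

Does the barrier go along with the N7-C6 distance at the transition state here?

In this pair the lower barrier in electronic energy above the separated molecules at ωB97M-V/def2-TZVP//B3LYP-D3(BJ)/def2-SVP in the gas phase goes with the shorter N7-C6 distance at the transition state.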